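How far along its path does the saddle point lie when this step runs as drawn, `C[O:9][C@@:6]1(C[N+](=O)[O-])[N:7]=[N:3]1>>C[O:9][C:6]C[N+](=O)[O-].[N:7]#[N:3]`, and does that place go with the rest of its class?

Let us start with the bonds. Two bonds have to break, C6-N7 and C6-N3, and they join one carbon to two different nitrogens. No bond between separate atoms forms as drawn. N7-N3 is drawn as a double bond on the left and as a triple bond on the right. As drawn, from left to right, this step is a loss of dinitrogen from a diazirine to a carbene.

Now take the molecules one at a time. The reactant, `COC1(C[N+](=O)[O-])N=N1`, is a three-membered ring of one carbon and two nitrogens. With its labels it reads `C[O:9][C@@:6]1(C[N+](=O)[O-])[N:7]=[N:3]1`. In that drawing C6 is the ring carbon, and N7 and N3 are each bonded to C6 and to each other. C6 carries no hydrogen. It has two neighbours outside the ring, and these are the groups to note. The first is a methoxy group, bonded to C6 through O9, so this oxygen stands directly on the carbon that loses both nitrogens. The second is a nitromethyl group: a methylene carbon stands on C6, and the nitro group stands on that methylene carbon. The nitro nitrogen is therefore one atom removed from C6, and it is drawn with a positive formal charge, with a negative formal charge on one of its oxygens.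

On the right there are two molecules. The first, `CO[C]C[N+](=O)[O-]`, is the carbene, and with its labels it reads `C[O:9][C:6]C[N+](=O)[O-]`. Its C6 has two neighbours left, O9 and the methylene carbon. The second, `[N:7]#[N:3]`, is dinitrogen, made up of N7 and N3. The methoxy group and the nitro group are drawn alike on both sides, and the formal charges of the nitro group stay where they were.

What we want to know, then, is how far C6-N7 and C6-N3 have come at the saddle point, and how this step compares with others of its class.

A bond's progress is the share made of its change in Wiberg bond order from end to end of the path; the energies, electronic, in the gas phase, at B3LYP-D3(BJ)/def2-SVP, count from the minimum at the reactant end of the path. 26.1 kcal/mol is the barrier, +0.7 kcal/mol the reaction energy. The saddle point in numbers: C6-N7 2.02 Å (bond order 0.47) and C6-N3 1.73 Å (bond order 0.64). The 54 steps of its class, computed alike, have a median of 37% for how far the two breaking bonds have come at the saddle point, and eight of ten lie between 31% and 42%; here it is 40% on the mean: this step lies inside that span. Cut in two at their median reaction energy, +2.2 kcal/mol, these steps part so: the half with the lower reaction energies has its saddle points at a median of 35%, the other half at 41%: in this class the bonds have come less far at the saddle points of the steps with the lower reaction energies; this step is of the half with the lower reaction energies. Its class beside two others computed alike, in the order of their median reaction energies; each gives that median and the median of how far the bonds have come at the saddle points: a transfer of two hydrogens from a dihydroarene to an alkene, drawn as one step, 33 steps: -39.0 kcal/mol, 40%; a 1,3-dipolar cycloaddition of a nitrile oxide to a carbonyl group, 50 steps: -28.4 kcal/mol, 30%; this step's class, 54 steps: +2.2 kcal/mol, 37%. Within 6 points of the median of this step's class: there lie eight of ten or more of its steps, and so much a next step of the class has to allow for; less far the lower that next step's reaction energy. On the same geometries the more reliable ωB97M-V/def2-TZVP gives this step a reaction energy of -2.8 kcal/mol. In electronic energy the step is therefore downhill, not uphill. At ωB97M-V/def2-TZVP the median reaction energy for this step's class would be about -3 kcal/mol in place of +2.2 kcal/mol, so over half of the steps counted for it are downhill, not uphill. At ωB97M-V/def2-TZVP the median reaction energy for the 1,3-dipolar cycloaddition of a nitrile oxide to a carbonyl group would be about -38 kcal/mol in place of -28.4 kcal/mol.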